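`C/[C:9](=[CH:8]/[C:5](C(F)(F)F)=[O:4])[O:6][C:1](=O)c1ccco1`

Read the drawing from the outside in: a methyl group on C9, one hydrogen on C8, a trifluoromethyl group on C5, and a furan ring on the acyl carbon C1. The reaction as drawn is `C/[C:9](=[CH:8]/[C:5](C(F)(F)F)=[O:4])[O:6][C:1](=O)c1ccco1>>C[C:9](/[CH:8]=[C:5](/C(F)(F)F)[O:4][C:1](=O)c1ccco1)=[O:6]`.

As drawn, from left to right, this step is a 1,5-shift of an acyl group between the two oxygens of an enol ester of a 1,3-dicarbonyl compound.

In the reactant, C9 carries the methyl group, the ester oxygen O6 and a double bond to C8. C8 holds its hydrogen and a single bond to C5. C5 is a ketone carbon, with the trifluoromethyl group on it and a double bond to O4. O6 links C9 to C1, and C1 carries its own carbonyl oxygen, which has no label, as well as the furan ring. The furan ring has five atoms, four carbons and one oxygen, and it is attached through the carbon next to that ring oxygen. The chain between the two reacting oxygens runs from O6 through C9, C8 and C5 to O4.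

O6-C1 breaks and O4-C1 forms, and the acyl group passes from one end of the chain to the other with its carbonyl oxygen and furan ring still in place on C1. Along the chain, C9-O6 rises to a double bond, C8-C9 drops to a single bond, C5-C8 rises to a double bond, and O4-C5 drops to a single bond. In the product, C9 is a ketone carbon bearing the methyl group, and C5 bears the trifluoromethyl group and the new ester oxygen O4. Reactant and product are isomers.

Barriers from the reactant at its lowest located minimum, in electronic energy, in the gas phase, on geometries optimised at B3LYP-D3(BJ)/def2-SVP.

This step's barrier reads 16.4 kcal/mol at B3LYP/def2-SVP and 16.3 kcal/mol at B3LYP-D3(BJ)/def2-SVP, a move by -0.1 kcal/mol.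

In its class, 160 steps computed alike, the same change comes to -0.1 kcal/mol in the median and to between -1.7 kcal/mol and +0.3 kcal/mol in eight of ten: this step lies inside that span.

The class's median move, -0.1 kcal/mol, is small: what counts on a next step of this class computed alike is the allowance: the barrier at B3LYP/def2-SVP with the median added came within 1.6 kcal/mol of the barrier at B3LYP-D3(BJ)/def2-SVP in eight of ten or more of these steps.

Held against this step: the sum, 16.3 kcal/mol, lies 0.0 kcal/mol from the barrier at B3LYP-D3(BJ)/def2-SVP, 16.3 kcal/mol: inside the allowance.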